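The bonds to be made in `CC[C:3]([CH:9]=[CH2:5])=[CH2:1].CC(=O)OC[CH:7]=[O:2]>>CC[C:3]1=[CH:9][CH2:5][O:2][C@@H:7](COC(C)=O)[CH2:1]1` are C1-C7 and C5-O2. Across the reaction, C1-C3 drops to a single bond, C9-C5 drops to a single bond, C7-O2 drops to a single bond, and C3-C9 rises to a double bond. The step drawn here, read from left to right, is a hetero-Diels-Alder reaction of a diene with a heterodienophile. In the diene `[CH2:5]=[CH:9][C:3](=[CH2:1])CC`, C1 and C5 are the two methylene ends, C3 carries the ethyl group, and C9 is the inner carbon with one hydrogen. In the heterodienophile `CC(=O)OC[CH:7]=[O:2]`, the aldehyde group supplies C7 and O2, and C7 carries the acetoxymethyl group. The product `CC[C:3]1=[CH:9][CH2:5][O:2][C@@H:7](COC(C)=O)[CH2:1]1` holds a ring of six atoms, running through C1, C3, C9, C5, O2 and C7 and back to C1. The ethyl group stays on C3, and the acetoxymethyl group stays on C7. The transition state is exo, with the acetoxymethyl group as the reference group, and its reacting atoms form a ring of six atoms.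

One saddle point connects these structures, yet its barrier can be quoted as several numbers. How high does it stand in the reference convention? What do other levels give on the same geometries? What happens to the number once a continuum solvent surrounds the molecules? And where does the step lead?

To keep these numbers apart, unless the sentence names something else, read every energy as electronic energy at ωB97M-V/def2-TZVP on geometries from B3LYP-D3(BJ)/def2-SVP in the gas phase and every barrier as measured from the separated molecules. For this saddle point, the calculation gives a barrier that comes to 24.5 kcal/mol in electronic energy above the separated molecules at ωB97M-V/def2-TZVP//B3LYP-D3(BJ)/def2-SVP in the gas phase.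

The geometries can now stay fixed while the level changes. Side by side, the barrier in electronic energy above the separated molecules in the gas phase, always with the saddle point and the minima on both sides as optimised at B3LYP-D3(BJ)/def2-SVP, comes to 18.2 kcal/mol at B3LYP-D3(BJ)/def2-SVP, 16.8 kcal/mol at PBE0-D3(BJ)/def2-SVP, 23.5 kcal/mol at ωB97X-D/6-311+G(d,p) and 24.5 kcal/mol at ωB97M-V/def2-TZVP. The level of the geometry itself now serves as the reference. Going from B3LYP-D3(BJ)/def2-SVP to PBE0-D3(BJ)/def2-SVP//B3LYP-D3(BJ)/def2-SVP, in electronic energy in the gas phase, lowers the barrier, counted from the separated molecules, by 1.4 kcal/mol. For the second comparison, going from B3LYP-D3(BJ)/def2-SVP to ωB97X-D/6-311+G(d,p)//B3LYP-D3(BJ)/def2-SVP, in electronic energy in the gas phase, raises the barrier, counted from the separated molecules, by 5.3 kcal/mol.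

Continuum solvent comes last, with two models for each of two solvents, and the reference stays the same. Going from the gas phase to a conductor-like polarizable continuum model of acetonitrile at B3LYP-D3(BJ)/def2-SVP, in electronic energy, raises the barrier, counted from the separated molecules, by 1.6 kcal/mol. The second model of that solvent enters next, and going from the gas phase to the SMD (solvation model based on density) continuum model of acetonitrile at B3LYP-D3(BJ)/def2-SVP, in electronic energy, raises the barrier, counted from the separated molecules, by 1.5 kcal/mol. The other solvent receives the same treatment. Going from the gas phase to a conductor-like polarizable continuum model of toluene at B3LYP-D3(BJ)/def2-SVP, in electronic energy, moves the barrier, counted from the separated molecules, by 0.8 kcal/mol: the two values count as about the same. With its second model, going from the gas phase to the SMD (solvation model based on density) continuum model of toluene at B3LYP-D3(BJ)/def2-SVP, in electronic energy, moves the barrier, counted from the separated molecules, by 0.9 kcal/mol: the two values count as about the same.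

What remains is the far end of the path, at the ring of the product. The step has a reaction energy that comes to -25.3 kcal/mol in electronic energy between the minima at the two ends of the path at B3LYP-D3(BJ)/def2-SVP in the gas phase. The step also has a reaction energy that comes to -27.2 kcal/mol in electronic energy between the minima at the two ends of the path at ωB97M-V/def2-TZVP//B3LYP-D3(BJ)/def2-SVP in the gas phase.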